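Student: What actually happens, bond by bond, when these two molecules react?

Tutor: Let's begin with what the drawing gives us, and read it slowly: `Cl[C:1]#[CH:4].C[B:5](Cl)[Cl:6]>>C[B:5](Cl)/[CH:4]=[C:1](/Cl)[Cl:6]`. In the alkyne on the left, C1 carries a chlorine and C4 carries a hydrogen, with a triple bond between them. In the boron molecule, B5 carries three groups: a methyl group, one chlorine that stays on it, and Cl6. On the right of the arrow, B5 is bonded to C4 and keeps its methyl group and its other chlorine. C1 now holds two chlorines, its original one and Cl6, and C4 still has its hydrogen. The link between C1 and C4 is drawn double there. Read bond by bond, two bonds form, C4-B5 and C1-Cl6, and one breaks, B5-Cl6. So boron arrives on the carbon that held hydrogen, and Cl6 on the carbon that held chlorine.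

The step drawn here, read from left to right, is a haloboration of an alkyne, boron and the halogen adding to one side over four centres.

The drawing leaves open how these changes are spaced along the path and how high the climb is; for that we turn to the calculation. Two conventions come in for what we read along the way. Unless something else is named, an energy here is an electronic energy at B3LYP-D3(BJ)/def2-SVP in the gas phase, and a barrier is counted from the complex of the two partners. By bond order is meant the Wiberg bond order in the IAO basis, by charge the IAO charge. The path has a single stage.

Now for the path itself, taken from the reactant end onward. Keep your eye on C4-B5, C1-Cl6 and B5-Cl6 throughout: 25% into the stretch of the path in which the bonds change, the electronic energy at B3LYP-D3(BJ)/def2-SVP in the gas phase stands at 18.8 kcal/mol above the complex of the two partners; C4-B5 is 1.75 Å long (bond order 0.59), C1-Cl6 is 2.64 Å long (0.08), B5-Cl6 is 1.91 Å long (0.86).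

Where does the transition state lie? The transition state lies at 29% of the stretch of the path in which the bonds change. The climb to that point comes out as a barrier of 19.4 kcal/mol at B3LYP-D3(BJ)/def2-SVP in the gas phase, in electronic energy, above the complex of the two partners. Beside it stands a barrier of 21.7 kcal/mol at ωB97M-V/def2-TZVP//B3LYP-D3(BJ)/def2-SVP in the gas phase, in electronic energy, above the complex of the two partners.

How far have the bond changes come there? Judged by how far the bond changes have come at the transition state, 38% on average (under 40% early, over 60% late), the transition state is early; the per cent of the stretch says where it lies on the way, which is another measure.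

Which of the two new bonds has come further at the transition state? At the transition state, C4-B5 is further along than C1-Cl6.

Do C4-B5 and C1-Cl6 change together or one after the other? Along the path C1-Cl6 lags behind C4-B5.

What of B5-Cl6, the bond that breaks? Along the path B5-Cl6 and C1-Cl6 change together.

Look next at Cl6, which is bonded to B5 on the left of the drawing and to C1 on the right: 50% into the stretch of the path in which the bonds change, the electronic energy at B3LYP-D3(BJ)/def2-SVP in the gas phase stands at 4.2 kcal/mol above the complex of the two partners; C4-B5 is 1.59 Å long (bond order 0.88), C1-Cl6 is 2.03 Å long (0.76), B5-Cl6 is 2.19 Å long (0.45).

The point at 50% of that stretch is not the path's end: its energy stands 24.6 kcal/mol above the minimum at the product end of the path. The step comes out with a -20.4 kcal/mol reaction energy at B3LYP-D3(BJ)/def2-SVP in the gas phase, in electronic energy, between the minima at the two ends of the path.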